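`C[C:3](=O)[CH2:5]N=[C:2]=[CH2:9]`

What happens to the atoms of this ketone-bearing chain in this step, and how high is its barrier?

Start with the ring of four reacting atoms at the saddle point, C2, C3, C5 and C9, in which the bonds change in `C[C:3](=O)[CH2:5]N=[C:2]=[CH2:9]>>C[C:3](=O)[CH2:9][C:2]1=N[CH2:5]1`. In this step two carbon-carbon bonds form, a carbon-carbon bond breaks and a carbon-carbon double bond becomes a single bond; the steps of its class, steps that start from one molecule, taken from a public data set and computed anew, all share this pattern of bonds between the same elements. Membership goes by the changing bonds and by which of them share an atom, not by what else the molecule bears; the largest member has 10 non-hydrogen atoms.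

Take the reactant atom by atom. It is a ketenimine. Its nitrogen carries a double bond to C2, and C2 carries a further double bond to C9, a terminal methylene carbon. The nitrogen also holds C5, a methylene carbon, and C5 is joined to C3, the ketone carbon, which bears a methyl group and the carbonyl oxygen.

Now the changes. C5-C3 breaks and C3-C9 forms, so the ketone carbon ends up on the terminal carbon. C5-C2 forms, and C9-C2 drops to a single bond. What is new in the product is a three-membered ring made of C2, C5 and the nitrogen. C2 bears the ring's carbon-nitrogen double bond and, outside the ring, the methylene carbon C9, which now leads on to the ketone carbon C3.

In this class one molecule passes through the saddle point; level, geometries and harmonic frequencies: B3LYP-D3(BJ)/def2-SVP, gas phase; both barriers count from the minimum at the reactant end of the path. At absolute zero the vibrations still hold energy, the zero-point energy; its change up to the saddle point corrects the electronic barrier. The electronic barrier of this step, 74.6 kcal/mol, becomes 72.9 kcal/mol with zero-point energy: the correction amounts to -1.7 kcal/mol. The class is counted over 257 steps: their median correction is -2.0 kcal/mol, and four in five of them fall between -3.1 kcal/mol and -1.3 kcal/mol; the step told here lies inside that range. On a further step of the class take 2.0 kcal/mol off the electronic barrier and keep a margin of 1.1 kcal/mol: that held in at least four of five counted steps. For this step the median correction gives 72.6 kcal/mol, the computed barrier 72.9 kcal/mol: a gap of 0.3 kcal/mol, inside the margin.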